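Which bonds change in the step `C=[C:4]=[C:7](C)C.C[CH2:8][NH:9]O>>C=[C:4]([C:7](C)(C)[NH:9]O)[CH2:8]C`, and how high is its barrier? At the saddle point the reacting atoms C4, C7, N9 and C8 form a ring of four atoms. A class here gathers steps in which the same bonds change; in this step a carbon-carbon bond forms, a carbon-nitrogen bond forms, a carbon-nitrogen bond breaks and a carbon-carbon double bond becomes a single bond; its fellow members are steps that start from two molecules, from a public data set, recomputed here. In the steps of one class the same bonds change and the same ones share an atom; the members have at most 10 non-hydrogen atoms.

Each of the two molecules brings two reacting atoms: C4 and C7 lie in the allene, C8 and N9 in the ethylhydroxylamine. In the allene `C=[C:4]=[C:7](C)C`, a methylene end is doubly bonded to the central carbon C4, and C4 is doubly bonded to C7, which carries two methyl groups. C4 bears no hydrogen, and C7 bears none either. In the ethylhydroxylamine `C[CH2:8][NH:9]O`, C8 is a methylene carbon that carries a methyl group and is singly bonded to N9, and N9 bears one hydrogen and a hydroxyl group. In the step, C8-N9 breaks, C8-C4 forms, N9-C7 forms, and C7-C4 drops to a single bond. The product `C=[C:4]([CH2:8]C)[C:7](C)(C)[NH:9]O` has two new bonds: C4 now bears the ethyl group, and C7 now bears the hydroxyamino group beside its two methyl groups.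

One level throughout, B3LYP-D3(BJ)/def2-SVP, gas phase, geometries and harmonic frequencies included; in this class two molecules meet at the saddle point; each barrier is taken from the separated molecules. A barrier with zero-point energy is the electronic barrier plus the change in the energy that vibrations retain at absolute zero. This step's barrier: 68.2 kcal/mol in electronic energy, 68.3 kcal/mol with zero-point energy; the correction is +0.1 kcal/mol. Four in five of 210 counted steps of the class show a correction from +0.3 kcal/mol to +1.9 kcal/mol, median +1.1 kcal/mol; this step's correction lies under that range. For a further step of the class: its electronic barrier plus 1.1 kcal/mol, margin 0.8 kcal/mol: enough in at least four of five counted steps. For this step the sum is 69.3 kcal/mol, the computed barrier 68.3 kcal/mol: a gap of 1.0 kcal/mol, outside the margin.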